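A: Here is the step as drawn: `CC[C:6](=[CH2:7])[CH2:8][O:3][C:9](OC)=[S:4]>>CC[C:6]([CH2:7][S:4][C:9](OC)=[O:3])=[CH2:8]`. On the left, C8 is a methylene carbon carrying O3, and O3 is bonded to C9, which also carries a methoxy group and a double bond to S4. C8 is joined to C6, which bears an ethyl group and a double bond to the methylene carbon C7.

B: And on the right?

A: S4 sits on C7, C9 has a double bond to O3, and the carbon-carbon double bond stands between C6 and C8. The methoxy group stays on C9, the ethyl group on C6.

B: Which bonds does that touch?

A: S4-C7 forms and O3-C8 breaks. C9-O3 rises to a double bond and S4-C9 drops to a single bond. C8-C6 rises to a double bond and C6-C7 drops to a single bond. At the transition state the reacting atoms form a ring of six atoms, a chair.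

A: The step drawn here, read from left to right, is a concerted [3,3] rearrangement of an O-allylic thiono compound to the S-allylic thiolo compound.

B: What is open, then? How high is the saddle point, and counted from where? And what happens to that height when the method changes on the same geometries?

A: The count needs a convention. Barriers are counted from the reactant at its lowest located minimum; unless something else is named they are given in electronic energy, in the gas phase, at ωB97M-V/def2-TZVP//B3LYP-D3(BJ)/def2-SVP. For this saddle point the calculation arrives at a 32.9 kcal/mol barrier in electronic energy above the reactant at its lowest located minimum at ωB97M-V/def2-TZVP//B3LYP-D3(BJ)/def2-SVP in the gas phase.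

B: The path has a reactant end of its own. What does the count from that minimum give?

A: The calculation finds a 29.0 kcal/mol barrier in electronic energy above the minimum at the reactant end of the path at ωB97M-V/def2-TZVP//B3LYP-D3(BJ)/def2-SVP in the gas phase.

B: Now the method. Keep the geometries and change the level: what comes out?

A: On the geometries optimised at B3LYP-D3(BJ)/def2-SVP, the saddle point's and those of the minima on both sides, the barrier in electronic energy above the reactant at its lowest located minimum in the gas phase comes to 26.4 kcal/mol at B3LYP-D3(BJ)/def2-SVP, 30.2 kcal/mol at PBE0-D3(BJ)/def2-SVP, 33.8 kcal/mol at ωB97X-D/def2-SVP, 33.2 kcal/mol at ωB97X-D/def2-TZVP and 32.9 kcal/mol at ωB97M-V/def2-TZVP.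

B: How far does each of the others stand from the geometry's own level?

A: Take them one at a time. Set against B3LYP-D3(BJ)/def2-SVP, PBE0-D3(BJ)/def2-SVP//B3LYP-D3(BJ)/def2-SVP raises the barrier, counted from the reactant at its lowest located minimum, by 3.8 kcal/mol, both in electronic energy in the gas phase.

B: The next one?

A: Set against B3LYP-D3(BJ)/def2-SVP, ωB97X-D/def2-SVP//B3LYP-D3(BJ)/def2-SVP raises the barrier, counted from the reactant at its lowest located minimum, by 7.4 kcal/mol, both in electronic energy in the gas phase.

B: And with the triple-zeta basis named there?

A: Set against B3LYP-D3(BJ)/def2-SVP, ωB97X-D/def2-TZVP//B3LYP-D3(BJ)/def2-SVP raises the barrier, counted from the reactant at its lowest located minimum, by 6.8 kcal/mol, both in electronic energy in the gas phase.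

B: Where does the step lead?

A: The path has a reaction energy in electronic energy between the minima at the two ends of the path at B3LYP-D3(BJ)/def2-SVP in the gas phase that comes to -12.3 kcal/mol. It also has a reaction energy in electronic energy between the minima at the two ends of the path at ωB97M-V/def2-TZVP//B3LYP-D3(BJ)/def2-SVP in the gas phase that comes to -13.5 kcal/mol.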